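Let us begin with what the forecaster could see, and what not. It could see the two drawn structures, `Clc1ccc([C@H:8]([CH2:4][CH:5]=[CH2:9])[CH:1]=[CH2:6])cc1` on the left and `Clc1ccc(/[CH:8]=[CH:1]/[CH2:6][CH2:9][CH:5]=[CH2:4])cc1` on the right, the list of bonds that change, and the method that was going to be applied. It saw nothing that the method gives.

What do you read off the drawing yourself? Follow the chain C8, C4, C5, C9, C6, C1 and back to C8. C4-C8 breaks. C9-C6 forms. C5-C4 rises to a double bond, and C8-C1 rises to a double bond too. C9-C5 drops to a single bond, and C1-C6 drops to a single bond. The chlorophenyl ring hangs on C8. In the product C8 is part of a double bond that is joined directly to that ring. The reacting atoms form a ring of six atoms at the transition state, and its shape is a chair.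

How did the forecaster get from there to its guesses? The forecaster reasoned that the aryl group on C8 should steady the allylic character that would develop there as the old bond stretches. It reasoned further that the product should profit from the new double bond next to the ring. Both effects were expected to take something off the barrier of an unsubstituted hexadiene. The forecaster thought that the side carrying the aryl group would be the more open one, so it expected the breaking distance to exceed the forming distance. The forecaster judged that the remote chlorine should play no separate role. It pictured even progress in the double bonds, and it expected a central transition state on those grounds.

Now to the calculation, and you need the convention before any energy: energies are given in electronic energy at ωB97X-D/def2-TZVP//B3LYP-D3(BJ)/def2-SVP in the gas phase, unless something else is named, and a barrier is counted from the minimum at the reactant end of the path. How high is the climb out of the diene? The chair saddle point stands on a barrier in electronic energy above the minimum at the reactant end of the path at ωB97X-D/def2-TZVP//B3LYP-D3(BJ)/def2-SVP in the gas phase that comes to 35.0 kcal/mol. On that height, the blind forecast of 30.5 kcal/mol for the barrier in electronic energy above the minimum at the reactant end of the path at ωB97X-D/def2-TZVP//B3LYP-D3(BJ)/def2-SVP in the gas phase lies 4.5 kcal/mol under the calculated value.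

Next you ask about the geometry of the six-atom ring, one bond after the other. Take the new bond. The optimised saddle point has C9-C6 at 2.20 Å at the transition state, and the same contact ends as C9-C6 at 1.55 Å at the product end of the path. The blind forecast of 2.02 Å for C9-C6 at the transition state is 0.18 Å shorter than the calculated value.

And the old bond? It starts as C4-C8 at 1.55 Å at the reactant end of the path, and the saddle point has C4-C8 at 2.12 Å at the transition state. For this distance, the forecast of 2.12 Å for C4-C8 is exactly the calculated value and counts as a hit. Set the two side by side: C4-C8 at the transition state, 2.12 Å, is shorter than C9-C6, 2.20 Å. The forecaster's guess that the breaking distance would exceed the forming distance does not hold.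

How far have the bonds come at that point? A word on the bookkeeping: the bond orders are of Wiberg's kind, in the IAO basis and the charges are IAO charges, at B3LYP-D3(BJ)/def2-SVP. In these terms C9-C6 stands at 39% of its change in bond order at the transition state, and C4-C8 stands at 54% of its change in bond order. Over the pair, the two forming and breaking bonds have made 47% of their change in bond order on average. The other four bonds of the ring are found with a bond order of 1.42 for C5-C4, a bond order of 1.36 for C8-C1 and a bond order of 1.49 for C9-C5, and with a bond order of 1.52 for C1-C6. As to the course of the whole change, along the path the bonds change in one stage.

Where on the path does that place the saddle point? The blind forecast that the transition state would be central holds: the saddle point is central.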